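Which bonds change in the step `CCC/C(C)=[C:6]1\[CH2:8][C:5](=O)[O:7]1>>CCCC(C)=[C:6]=[O:7].O=[C:5]=[CH2:8]`, and what barrier does the step carry?

C8-C6 and C5-O7 have to break, while C8-C5 and O7-C6, both single in the reactant, each rise to a double bond. As drawn, from left to right, this step is a [2+2] cycloreversion of a 4-alkylidene beta-lactone to two ketenes.

The reactant `CCC/C(C)=[C:6]1\[CH2:8][C:5](=O)[O:7]1` is built around a four-membered ring: C6, C8, C5 and O7 in that order, with O7 closing back to C6. Each ring atom carries something of its own. C5 is the carbonyl carbon of the lactone; it holds an exocyclic carbonyl oxygen, and with O7 it makes up the ester group of the ring. O7 is the ring oxygen, bonded to C5 and to C6. C8 is a ring methylene with two hydrogens, placed between C5 and C6. C6 is an alkene carbon: outside the ring it is doubly bonded to a carbon that bears a methyl group and a propyl group. These two groups take no part in any bond change. The two bonds that break lie opposite each other in the ring, so the ring divides into two pairs of atoms, C6 with O7 and C5 with C8.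

The pair C6 and O7 leaves as `CCCC(C)=[C:6]=[O:7]`: C6 now bears double bonds to O7 and to the carbon with the methyl and propyl groups. The pair C5 and C8 leaves as `[CH2:8]=[C:5]=O`: C5 now bears double bonds to its carbonyl oxygen and to C8, which keeps both hydrogens.

Both barriers are electronic energies in the gas phase, counted from the reactant at its lowest located minimum, on geometries from B3LYP-D3(BJ)/def2-SVP. This step's barrier reads 52.6 kcal/mol at B3LYP/def2-SVP and 52.0 kcal/mol at B3LYP-D3(BJ)/def2-SVP, a move by -0.6 kcal/mol. Among the 54 steps of its class computed alike the median move is -1.3 kcal/mol; between -1.8 kcal/mol and -0.9 kcal/mol lie eight of ten: this step lies over the upper end of that span. For a next step of this class computed alike: add the class's median to the barrier at B3LYP/def2-SVP and allow for 0.5 kcal/mol: in eight of ten or more of these steps the sum lay that near the barrier at B3LYP-D3(BJ)/def2-SVP. On this step itself 52.6 kcal/mol with the median added gives 51.3 kcal/mol, 0.7 kcal/mol from the 52.0 kcal/mol at B3LYP-D3(BJ)/def2-SVP: outside that allowance; with nothing added the two barriers lie 0.6 kcal/mol apart; this step is itself among the 54 steps counted.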